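Question: how does the propyl formate `CCCOC=O` fall apart into carbon monoxide, propanal and dihydrogen in a single step, where does the transition state lie, and how high is the barrier?

Start from the drawn structure, `CC[CH2:7][O:4][CH:9]=[O:1]`. The formyl carbon C9 carries the hydrogen H9, the carbonyl oxygen O1 and the ester oxygen O4. O4 is bonded on its other side to C7, a methylene carbon that carries H7 and an ethyl group. The products are `[C-:9]#[O+:1]`, `CC[CH:7]=[O:4]` and `[H][H]`. To get there, C9-H9 breaks, C7-H7 breaks and O4-C9 breaks, while H7-H9 forms. C7-O4 rises to a double bond as the aldehyde appears, and C9-O1 rises to a triple bond as carbon monoxide is released. The reacting atoms H9, C9, O4, C7 and H7 make up a ring of five atoms at the transition state.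

What would one expect from the structures alone? The forecaster reasoned that H9 should be the protic partner, since O1 was thought to pull electron density away from C9. It reasoned that H7 should be the hydridic partner, so that the two hydrogens would pair readily. The forecaster expected the hydrogen transfer to go ahead of the cleavage at oxygen, with C9-H9 changing before O4-C9. The forecaster pictured O4-C9 as still intact at the transition state, so that the path would run in two stages. The forecaster argued that strong bonds would be given up for too small a return, so the barrier should be very high. The forecaster inferred that a transition state on such a climb should be late.

Now follow the path from the reactant end. Two conventions apply: charges are IAO charges and bond orders are Wiberg bond orders in the IAO basis, and what follows is electronic energy at B3LYP-D3(BJ)/def2-SVP in the gas phase wherever nothing else is named, with each barrier counted from the minimum at the reactant end of the path.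

The place to look on the way up is the five-membered ring, with the gap between the two hydrogens and the three bonds that must go: at 26% of the stretch of the path in which the bonds change the electronic energy at B3LYP-D3(BJ)/def2-SVP in the gas phase is 49.0 kcal/mol above the minimum at the reactant end of the path, with H7-H9 at 1.32 Å (bond order 0.10), C9-H9 at 1.21 Å (0.77), C7-H7 at 1.25 Å (0.80), O4-C9 at 1.78 Å (0.69).

Next, look at the same four contacts close to the top of the path: at 48% of that stretch the energy is 69.8 kcal/mol, with H7-H9 at 0.90 Å (bond order 0.57), C9-H9 at 1.59 Å (0.30), C7-H7 at 1.60 Å (0.30), O4-C9 at 1.88 Å (0.40).

Where does the top itself lie? The calculation places it precisely: the transition state comes at 46% of the stretch of the path in which the bonds change. There, C9-H9, C7-H7 and O4-C9 are about equally far along at the transition state.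

How do the two bonds to hydrogen behave relative to each other? The calculation finds that along the path C7-H7 and C9-H9 change together. For the individual bonds, O4-C9 reaches half of its change at 37% of the stretch of the path in which the bonds change, and H7-H9 reaches half of its change at 45% of that stretch. The forecast that O4-C9 would still be intact at the transition state therefore does not hold.

How high is the climb? The calculation gives a barrier of 69.9 kcal/mol in electronic energy above the minimum at the reactant end of the path at B3LYP-D3(BJ)/def2-SVP in the gas phase. Single-point energies on the same geometries give a barrier of 71.9 kcal/mol in electronic energy above the minimum at the reactant end of the path at ωB97M-V/def2-TZVP//B3LYP-D3(BJ)/def2-SVP in the gas phase.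

The expectations can now be held against these results. On the height: the blind forecast of 78.0 kcal/mol for the barrier in electronic energy above the minimum at the reactant end of the path at B3LYP-D3(BJ)/def2-SVP in the gas phase came out 8.1 kcal/mol too high. On the sequence: the blind forecast that C9-H9 would change before O4-C9 along the path stays open: the calculation does not settle it. On the course of the path: the forecast that the path would run in two stages does not hold: along the path the bonds change in one stage. On the position of the top: the forecast that the transition state would be late holds: judged by how far the bond changes have come, the transition state is late.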